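Two alkenes meet one small linear partner, `[CH:1]#[N+:7][S-:9]`, whose reacting ends are its carbon C1 and its sulfur S9. One alkene is `C[C:3](C)=[CH:4]CC#N`: C3 carries two methyl groups, and C4 carries a hydrogen and a cyanomethyl group. The other is `C[C:3](C)=[CH:4]c1cccc(F)c1`: C3 again carries two methyl groups, and C4 carries a hydrogen and a 3-fluorophenyl ring. Drawn with its labels, the cyanomethyl reaction is `[CH:1]#[N+:7][S-:9].C[C:3](C)=[CH:4]CC#N>>C[C:3]1(C)[CH:1]=[N:7][S:9][C@@H:4]1CC#N`, and the 3-fluorophenyl reaction differs from it in that one group alone.

What must change? Two bonds form, C1-C3 and S9-C4, and the alkene carbons C3 and C4 end up in a ring with C1, N7 and S9. C3-C4 drops to a single bond, and C1-N7 drops from a triple to a double bond.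

Where does the varied group sit? It sits on C4, an atom that gains a bond, the one to S9. C3 and its two methyl groups are drawn alike in both members.

Which group on C4 would give the lower barrier? The forecaster reasoned that a ring conjugated to the double bond would narrow the frontier orbital gap of the alkene from both sides. It reasoned that the ring would also delocalize any partial charge or radical character gathering at C4. The forecaster expected the meta fluorine to add an inductive pull. The cyanomethyl group was thought to act by induction alone behind its saturated carbon. The forecaster expected the loss of conjugation at the saddle point to cost the ring something, but it reasoned that the net effect of the ring should still be favourable. The forecaster expected the 3-fluorophenyl member to have the lower barrier and guessed a size for the gap between the two.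

Unless something else is named, an energy here is an electronic energy at ωB97M-V/def2-TZVP on geometries from B3LYP-D3(BJ)/def2-SVP in the gas phase, and a barrier is counted from the separated molecules. On the ordering of the two members, the blind forecast that the 3-fluorophenyl member would have the lower barrier does not hold: the barrier in electronic energy above the separated molecules at ωB97M-V/def2-TZVP//B3LYP-D3(BJ)/def2-SVP in the gas phase for the cyanomethyl member, 10.6 kcal/mol, is lower than that for the 3-fluorophenyl member, 12.1 kcal/mol. The blind forecast of 1.5 kcal/mol for the gap by which the 3-fluorophenyl member would lie below the other, both barriers taken in electronic energy above the separated molecules at ωB97M-V/def2-TZVP//B3LYP-D3(BJ)/def2-SVP in the gas phase, came out 3.0 kcal/mol too large.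

In the calculation, with the group on C4 exchanged, the barrier in electronic energy above the separated molecules at ωB97M-V/def2-TZVP//B3LYP-D3(BJ)/def2-SVP in the gas phase of the 3-fluorophenyl member lies 1.5 kcal/mol above that of the cyanomethyl member.

What do the two transition states look like? Bond orders are Wiberg bond orders in the IAO basis, at B3LYP-D3(BJ)/def2-SVP. The transition state is early in both members. Across C1-C3 and the progress made by both new bonds, the two members are about the same in the C1-C3 distance, the share of its change in bond order that C1-C3 has made and the share of its change in bond order that S9-C4 has made, all at the transition state.

Where does the step end? The reaction energy in electronic energy between the separate, relaxed molecules of the two sides at ωB97M-V/def2-TZVP//B3LYP-D3(BJ)/def2-SVP in the gas phase for the cyanomethyl member, -52.1 kcal/mol, and that for the 3-fluorophenyl member, -51.2 kcal/mol, are about the same. One further pair of barriers belongs here: the barrier in electronic energy above the separated molecules at B3LYP-D3(BJ)/def2-SVP in the gas phase for the cyanomethyl member, 5.8 kcal/mol, and that for the 3-fluorophenyl member, 6.3 kcal/mol, are about the same.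

What remains is the bond that forms at the atom carrying the varied group. How far apart do S9 and C4 stand in the two members? S9-C4 at the transition state of the 3-fluorophenyl member, 2.96 Å, is longer than that bond at the transition state of the cyanomethyl member, 2.83 Å.

Does this distance at the transition state go along with the barrier in this pair?

In this pair the lower barrier in electronic energy above the separated molecules at ωB97M-V/def2-TZVP//B3LYP-D3(BJ)/def2-SVP in the gas phase goes with the shorter S9-C4 distance at the transition state.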